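Student: How high is the barrier when `C[N:6](O[CH:3]=[O:9])[C:8](N)=O` rearranges to `CN1OC1OC(N)=O`, and what does the transition state look like?

Tutor: Let us start where a forecaster started who saw only the drawn structures. The forecaster pictured the carbamoyl carbon C8 bridged between N6 and O9 while the nitrogen attacks the formyl carbon. The forecaster reasoned that the nitrogen-carbon bond to be given up is a strong one, since the carbamoyl carbonyl and the amino group both share electrons with it. It thought that nothing would help the cleavage along in the way a good leaving group does. The forecaster judged the formyl carbon to be electrophilic, but it reasoned that the lone pair on nitrogen is tied up in the very group that it must abandon. The product was thought to be costly to make as well, so the forecaster expected a late transition state and a large barrier. From that lateness the forecaster inferred that the breaking bond would already be stretched, and that the forming bond to oxygen would be of like length, a shade the longer of the two.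

Now read the structures for yourself. In the labelled reactant, `C[N:6](O[CH:3]=[O:9])[C:8](N)=O`, N6 carries a methyl group, the oxygen of the formate group and the carbamoyl carbon C8. In the product, `C[N:6]1O[CH:3]1[O:9][C:8](N)=O`, N6, the oxygen next to it and C3 make a ring of three atoms. N6-C3 forms, C8-O9 forms, N6-C8 breaks. At the transition state the reacting atoms N6, C3, O9 and C8 form a ring of four atoms.

Take the geometry next. The bond that carries the carbamoyl group starts with N6-C8 at 1.42 Å at the reactant end of the path. At the saddle point the optimised structure has N6-C8 at 1.88 Å at the transition state. On this distance, the forecast of 1.80 Å for N6-C8 was 0.08 Å too short, which counts as a hit. The new link to oxygen appears as C8-O9 at 1.86 Å. The forecast of 1.85 Å for C8-O9 was 0.01 Å too short, which counts as a hit. The ring-closing contact is found as N6-C3 at 1.43 Å, against N6-C3 at 1.41 Å at the product end of the path.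

How far has each bond come? A word on definitions: the charges are IAO charges and the bond orders are of Wiberg's kind, in the IAO basis, at B3LYP-D3(BJ)/def2-SVP. In these terms, N6-C3 has made 91% of its change in bond order at the transition state, and N6-C8 has made 61% of its change in bond order. For the bond to oxygen, C8-O9 has made 43% of its change in bond order. Over all of them, the three forming and breaking bonds have made 65% of their change in bond order on average. As to the position of the saddle point, the blind forecast that the transition state would be late holds: the transition state is late. About the course of the path, the path runs in two stages through a single transition state, with no minimum between them, and along the path N6-C3 changes before C8-O9.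

That leaves the height. The convention is this: unless something else is named, an energy here is an electronic energy at ωB97M-V/def2-TZVP on geometries from B3LYP-D3(BJ)/def2-SVP in the gas phase, and a barrier is counted from the minimum at the reactant end of the path. The product lies at a 24.9 kcal/mol reaction energy in electronic energy between the minima at the two ends of the path at ωB97M-V/def2-TZVP//B3LYP-D3(BJ)/def2-SVP in the gas phase. The climb to the saddle point comes out as a barrier of 61.3 kcal/mol in electronic energy above the minimum at the reactant end of the path at ωB97M-V/def2-TZVP//B3LYP-D3(BJ)/def2-SVP in the gas phase. Set against this number, the blind forecast of 48.0 kcal/mol for the barrier in electronic energy above the minimum at the reactant end of the path at ωB97M-V/def2-TZVP//B3LYP-D3(BJ)/def2-SVP in the gas phase was 13.3 kcal/mol too low.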